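The question is which number to quote as the barrier of this step, and what each such number counts.

In `CC[C:1]1=[CH:3][C@H:6]([B:4](OC)OC)[CH:5]=[CH:2]1>>CC[C:1]1=[CH:2][C@@H:5]([B:4](OC)OC)[CH:6]=[CH:3]1`, B4-C6 breaks and B4-C5 forms. The boron atom B4, with its two methoxy groups, leaves C6 and ends on C5, the ring neighbour of C6. The double bonds of the ring shift with it: C6-C3 rises to a double bond and C2-C1 rises to a double bond, while C5-C2 drops to a single bond and C1-C3 drops to a single bond. The ethyl group stays on C1 throughout.

The step drawn here, read from left to right, is a [1,5]-sigmatropic shift of a boryl group around a cyclopentadiene ring. The two sides of this step are mirror images of one molecule, which a drawing without stereo marks does not show: the step is degenerate.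

Three things are open. How high does the saddle point stand? How does that height read in each kind of energy? From which minimum does the count start?

For the energies, the level is ωB97M-V/def2-TZVP//B3LYP-D3(BJ)/def2-SVP in the gas phase and the energies are given in electronic energy, unless something else is named; a barrier is counted from the reactant at its lowest located minimum. The bare electronic energy comes first, and the calculation gives a 15.9 kcal/mol barrier in electronic energy above the reactant at its lowest located minimum at ωB97M-V/def2-TZVP//B3LYP-D3(BJ)/def2-SVP in the gas phase.

The zero-point energy is the next term to enter, and with it the step carries a 14.8 kcal/mol barrier in electronic energy with zero-point energy above the reactant at its lowest located minimum at ωB97M-V/def2-TZVP//B3LYP-D3(BJ)/def2-SVP in the gas phase. The enthalpy is the next kind, with a 14.6 kcal/mol barrier in enthalpy above the reactant at its lowest located minimum at ωB97M-V/def2-TZVP//B3LYP-D3(BJ)/def2-SVP in the gas phase for this step. Free energy comes after that, and the step stands at a 15.7 kcal/mol barrier in free energy (harmonic, 1 atm) above the reactant at its lowest located minimum at ωB97M-V/def2-TZVP//B3LYP-D3(BJ)/def2-SVP in the gas phase. The treatment of the low modes is the next choice to look at; taken after Grimme, they leave a 15.4 kcal/mol barrier in free energy (low modes after Grimme, 1 atm) above the reactant at its lowest located minimum at ωB97M-V/def2-TZVP//B3LYP-D3(BJ)/def2-SVP in the gas phase.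

The last choice is the standard state. The standard state of a free energy for a dissolved species is the reference concentration at which each species is taken to be present. On that footing the harmonic treatment leaves a 15.7 kcal/mol barrier in free energy (harmonic, 1 M) above the reactant at its lowest located minimum at ωB97M-V/def2-TZVP//B3LYP-D3(BJ)/def2-SVP in the gas phase. The treatment after Grimme leaves a 15.4 kcal/mol barrier in free energy (low modes after Grimme, 1 M) above the reactant at its lowest located minimum at ωB97M-V/def2-TZVP//B3LYP-D3(BJ)/def2-SVP in the gas phase.

Where does the count begin? The step involves one molecule, so separated partners play no part here. Every barrier so far starts from the reactant at its lowest located minimum. The end of the path is a starting point of its own, and from it the calculation finds a 14.4 kcal/mol barrier in electronic energy above the minimum at the reactant end of the path at ωB97M-V/def2-TZVP//B3LYP-D3(BJ)/def2-SVP in the gas phase.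

The step has a reaction energy of 0.0 kcal/mol in electronic energy between the minima at the two ends of the path at B3LYP-D3(BJ)/def2-SVP in the gas phase. The path has a reaction energy of 0.0 kcal/mol in electronic energy between the minima at the two ends of the path at ωB97M-V/def2-TZVP//B3LYP-D3(BJ)/def2-SVP in the gas phase.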